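A first look falls on the step as drawn, `C[C:7](/[N:1]=[N:5]\[H])=[C:8](N)N>>C[C:7](=[N+:1]=[N-:5])[CH:8](N)N`. The forecaster thought of a hydrogen migrating inside one molecule, from the terminal nitrogen N5 to the far carbon C8. On the left, C7 carries a methyl group and N1, and C8 carries two amino groups. On the right, C8 carries the former H5 beside those amino groups, while C7, N1 and N5 form a diazo unit with a formal positive charge on N1 and a formal negative charge on N5. In this one step C8-H5 forms and N5-H5 breaks; C7-N1 rises to a double bond and C8-C7 drops to a single bond.

The forecaster pictured a cyclic arrangement of N5, N1, C7 and C8 with the hydrogen bridging the two ends. The forecaster judged a cyclic shift of this kind to be electronically poorly matched, and it reasoned that this would count against the shift. The forecaster mistakenly argued that the two amino groups would make C8 electron-rich and readier to accept a proton-like hydrogen, when in fact they make the other alkene carbon, C7, the electron-rich one. A negative charge developing on N5 should be well accommodated by the emerging diazo unit. On the forecaster's reasoning, both effects should keep the barrier somewhat beneath the very highest values of unactivated shifts of this kind. The forecaster expected the two ends to lie close in energy, since the conjugation of the reactant should be offset by the nitrogen-nitrogen bonding and the saturated carbon of the product. The transition state should therefore lie centrally between them. The hydrogen should stand roughly midway between N5 and C8. The forecaster reasoned that C8-H5 would be the longer of the two distances because a carbon-hydrogen bond should be intrinsically longer than a nitrogen-hydrogen bond.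

Energies come next: unless something else is named, an energy here is an electronic energy at ωB97M-V/def2-TZVP on geometries from B3LYP-D3(BJ)/def2-SVP in the gas phase, and a barrier is counted from the minimum at the reactant end of the path. The calculation returns a reaction energy of -1.1 kcal/mol in electronic energy between the minima at the two ends of the path at ωB97M-V/def2-TZVP//B3LYP-D3(BJ)/def2-SVP in the gas phase for this hydrogen shift. The climb comes out as a barrier in electronic energy above the minimum at the reactant end of the path at ωB97M-V/def2-TZVP//B3LYP-D3(BJ)/def2-SVP in the gas phase that comes to 44.3 kcal/mol. The blind forecast of 42.0 kcal/mol for the barrier in electronic energy above the minimum at the reactant end of the path at ωB97M-V/def2-TZVP//B3LYP-D3(BJ)/def2-SVP in the gas phase came out 2.3 kcal/mol too low. The path runs in one stage, and along the path N5-H5 and C8-H5 change together.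

Next comes the nitrogen side of the migrating hydrogen. The optimised structures give an N5-H5 distance of 1.05 Å at the reactant end of the path and an N5-H5 distance of 1.45 Å at the transition state. The forecast of 1.35 Å for N5-H5 came out 0.10 Å too short, which counts as a hit. On the carbon side, the computed geometries show a C8-H5 distance of 1.11 Å at the product end of the path and a C8-H5 distance of 1.41 Å at the transition state. The forecast of 1.45 Å for C8-H5 came out 0.04 Å too long, which counts as a hit.

For the bonding, charges are IAO charges and bond orders are Wiberg bond orders in the IAO basis, at B3LYP-D3(BJ)/def2-SVP. H5 itself carries a charge of 0.17 e on H5 at the reactant end of the path and a charge of 0.06 e on H5 at the transition state. The heavy-atom frame shows a bond order of 1.88 for N1-N5, a bond order of 1.02 for C8-C7 and a bond order of 1.42 for C7-N1. The two bonds to the migrating hydrogen come in with a bond order of 0.49 for C8-H5 and a bond order of 0.41 for N5-H5. C8-H5 has made 53% of its change in bond order, and N5-H5 has made 55% of its change in bond order. The two forming and breaking bonds have made 54% of their change in bond order on average, alongside a synchronicity of 0.98 at the transition state. The blind forecast that the transition state would be central holds: this is a central transition state.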